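Every bond in the drawing stays put on both sides of the step, and only the groups swing round the amide axis. The neural network potential OrbMol v2 provided both geometries and energies. The pair to compare: `c1ccc(C#Cc2sc3[CH2:2][N:7]([C:1](=[O:5])[C@@H:4]4[CH2:3]CCO4)[CH2:6]Cc3n2)cc1`, molecule A, and `n1cc(nc2c1[nH]cc2C(N[C@@H:13]([C:10](=[O:9])[N:12]1[CH2:11]C(C#N)[CH2:8]1)C1CC1)=O)C1CC1`, molecule B. In each the step is a turn around the bond from carbon to nitrogen in a tertiary amide. Alike at the moving part: each amide nitrogen sits in a ring, its neighbours there are methylene carbons, C2 and C6 on N7, C8 and C11 on N12, and each carbonyl carbon carries a stereogenic methine carbon, C4 on C1 and C13 on C10. The differences start with the nitrogen rings. N7 belongs to a tetrahydropyridine ring fused to a thiazole, with C2 bonded to the thiazole and C6 to another methylene. N12 belongs to an azetidine ring, with C8 and C11 both bonded to the carbon holding the nitrile. On the acyl side, C4 belongs to a tetrahydrofuran ring, whereas C13 holds a cyclopropyl group and an amide nitrogen.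

Molecule A first. Energies are gas-phase electronic energy, measured from the starting minimum. The calculation yields a 16.6 kcal/mol barrier for molecule A. A single starting conformer stands behind each barrier. The second minimum of molecule A sits 2.6 kcal/mol above the first. That leaves 14.0 kcal/mol for the reverse step of molecule A. The side of O5 of molecule A is held by C2 at the start and by C6 at the end. Now follow the torsions. At the start the dihedral angle O5-C1-N7-C6 of molecule A is about 175°, at the saddle point 53°, at the end about 0°. At the start the torsion O5-C1-N7-C2 of molecule A is about 0°, at the transition state -70°, at the end about -175°. At the transition state both groups on N7 of molecule A lean toward O5, one on each face of the carbonyl plane. What happens along the axis itself? C1-N7 of molecule A moves from 1.36 Å through 1.45 Å at the saddle point to 1.37 Å. And the nitrogen? At the transition state the angle sum at N7 of molecule A comes to about 330°; it is 360° at the start and 360° at the end. C1-O5 of molecule A reads 1.20 Å at the saddle, against 1.22 Å at the start and 1.22 Å at the end. Over on the tetrahydrofuran side, C1-C4 of molecule A turns as well on the way. The torsion O5-C1-C4-C3 of molecule A goes from about 5° at the start to 106° at the saddle point and to about 105° at the end. At the start C1-C4 of molecule A is 1.54 Å, at the saddle point 1.51 Å, at the end 1.53 Å.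

On to the azetidine. Next comes a climb of 11.2 kcal/mol to the saddle point for molecule B. The end minus the start of molecule B is 0.1 kcal/mol, too little to call one the lower. The side of O9 of molecule B is held by C11 at the start and by C8 at the end. The torsion O9-C10-N12-C8 of molecule B reads 47° at the transition state, against about -165° at the start and about -15° at the end. At the start the torsion angle O9-C10-N12-C11 of molecule B is about -20°, at the saddle point -56°, at the end about -160°. At the saddle point both groups on N12 of molecule B lean toward O9, one on each face of the carbonyl plane. C10-N12 of molecule B moves from 1.36 Å through 1.44 Å in the transition structure to 1.36 Å. The angle sum at N12 of molecule B goes from 354° at the start to about 320° at the transition state and to 354° at the end. At the transition state C10-O9 of molecule B comes to 1.20 Å; it is 1.21 Å at the start and 1.21 Å at the end. C10-C13 of molecule B is 1.53 Å at all three points.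

Now set the pair together. From molecule B to molecule A the barrier goes up by 5.4 kcal/mol. The nitrogen ring and the group on the carbonyl both change between the drawings. These are different molecules, so a gap in barrier need not come from the axis alone. Keep the pathway in mind too. A single way over the top was located for each molecule, and others may exist. A last note on where the energies come from. The potential imitates ωB97M-V with def2-TZVPD.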